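`CO[C:6]([O:7][CH2:4][C:8](N(C)C(C)=O)=[CH2:3])=[S:1]>>CO[C:6](=[O:7])[S:1][CH2:3][C:8](N(C)C(C)=O)=[CH2:4]`

`CO[C:6]([O:7][CH2:4][C:8](c1ccccc1)=[CH2:3])=[S:1]>>CO[C:6](=[O:7])[S:1][CH2:3][C:8](c1ccccc1)=[CH2:4]`

Taken from left to right as drawn, the one reaction is a [3,3] rearrangement of an O-allylic thiono compound to the S-allylic thiolo compound, drawn as one step and so is the other.

One group is the whole change between the two structures: the substituent on C8 is acetyl(methyl)amino in the acetyl(methyl)amino member and phenyl in the phenyl member. The first is attached to C8 through its nitrogen, the second through a ring carbon. Everything else in the drawings is common, so one description covers both members. Left-hand side: C6 carries a methoxy group, S1 by a double bond and O7 by a single bond; O7 is joined to the methylene C4, C4 to C8, and C8 by a double bond to the terminal methylene C3. Right-hand side: the thiolo compound, with S1 joined to C3 and C4 as the terminal methylene. New on the right is S1-C3, which forms; gone is O7-C4, which breaks. C6-O7 rises to a double bond and S1-C6 drops to a single bond. C4-C8 rises to a double bond and C8-C3 drops to a single bond. Note on position: the varied group sits on C8 on both sides. C8 is itself an atom whose bonds change, and it stands next to C3 and C4, the carbon ends of the bonds that form and break.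

What is compared throughout is the reaction energy at B3LYP-D3(BJ)/def2-SVP in the gas phase; right-hand side less left-hand side, taken between the reactant and the product, each at its lowest located minimum: that is either member's reaction energy; reactants and products keep the structures optimised at B3LYP-D3(BJ)/def2-SVP, where their harmonic frequencies are computed as well; lower means more negative or less positive, and a lower member is named only where the two differ by more than 1.0 kcal/mol; the conditions behind a free energy are an ideal gas at 1 atm for each molecule, and 298.15 K.

In electronic energy, -15.3 kcal/mol is computed as the reaction energy of the acetyl(methyl)amino member, -15.0 kcal/mol as that of the phenyl member: too close to call, the difference being 0.3 kcal/mol.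

The reaction energies in free energy are -17.0 kcal/mol (the acetyl(methyl)amino member) and -15.7 kcal/mol (the phenyl member), so that the acetyl(methyl)amino member lies 1.3 kcal/mol lower.

On paper, the phenyl member's reaction forwards and the acetyl(methyl)amino member's backwards add up to an exchange, whose energy is the phenyl member's reaction energy less the acetyl(methyl)amino member's.

The step from electronic energy to free energy changes the reaction energy of the acetyl(methyl)amino member by -1.7 kcal/mol and that of the phenyl member by -0.7 kcal/mol; with its sign, the difference is +0.3 kcal/mol before and +1.3 kcal/mol after the change, 1.0 kcal/mol apart.

Within the class (143 counted pairs from 121 reactions), by size, reaction energies shift by 0.8 kcal/mol in the median and differences change by 0.5 kcal/mol; eight in ten differences change by no more than 1.2 kcal/mol; for the 64 pairs that can be ranked in electronic energy, the ranking in free energy is the same in 47, reversed in 1 and too close to call in 16; this pair was itself counted.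

For a pair of the class that was not counted, carry the difference in electronic energy over unchanged; eight times out of ten the difference in free energy lies within 1.2 kcal/mol of that; of the 64 ranked pairs the ranking survives in 47; for a single reaction energy the median shift is 0.8 kcal/mol, above the difference's 0.5 kcal/mol yet under two times that; what is measured is the change of the kind of energy, not the error of the harmonic treatment.

The rule, applied to this pair, misses by 1.0 kcal/mol, within the 1.2 kcal/mol allowed; and a ranking is possible in free energy (the acetyl(methyl)amino member lower) but not in electronic energy.

How often such an estimate holds was counted on some computed cases of the class; for further cases it may hold less often.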